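`Clc1ccc([N:8]=[N+:1]=[N-:7])cc1.C1C[CH:3]=[CH:5]O1`

Study notes, azide step.

What sits on the atoms that react: N8 carries the chlorophenyl ring, with the chlorine para to it, and is bonded to N1. N1 is the central azide nitrogen, drawn with a formal plus charge, and it is bonded to N7, the terminal nitrogen, drawn with a formal minus charge and with no substituent. On the other molecule the double bond runs between C3 and C5, both members of a five-membered ring. C5 is bonded to the ring oxygen. C3 is bonded to a ring methylene, and a second methylene links that one to the oxygen. Each of the two alkene carbons carries one hydrogen.

The step as drawn: `Clc1ccc([N:8]=[N+:1]=[N-:7])cc1.C1C[CH:3]=[CH:5]O1>>Clc1ccc([N:8]2[N:1]=[N:7][C@H:3]3CCO[C@@H:5]23)cc1`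

The step drawn here, read from left to right, is a 1,3-dipolar cycloaddition of an azide to an alkene.

Reading the two sides against each other, two bonds form, N8-C5 and N7-C3. N8 ends up on the carbon that carries the oxygen, and N7 on the carbon that carries the methylene. C5-C3 drops to a single bond, and so does N8-N1. The new ring holds N8, N1, N7, C3 and C5, five atoms, and it shares C3 and C5 with the oxygen ring.

On to the path. Unless something else is named, barriers are counted from the complex of the two partners and given in electronic energy, in the gas phase, at B3LYP-D3(BJ)/def2-SVP. Bond orders are Wiberg bond orders in the IAO basis.

Where does the transition state lie? The transition state lies at 35% of the stretch of the path in which the bonds change. Look at the pair N8 and C5 there, then at N7 and C3. The point at 35% of the stretch of the path in which the bonds change has an electronic energy at B3LYP-D3(BJ)/def2-SVP in the gas phase of 15.4 kcal/mol above the complex of the two partners, with 2.35 Å for N8-C5 (bond order 0.21), 2.07 Å for N7-C3 (0.39). Judged by how far the bond changes have come at the transition state, 31% on average (under 40% early, over 60% late), the transition state is early; the per cent of the stretch says where it lies on the way, which is another measure.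

How high is that climb? In the calculation it comes out as a barrier of 15.4 kcal/mol above the complex of the two partners, in electronic energy at B3LYP-D3(BJ)/def2-SVP in the gas phase. Right beside it stands a barrier of 20.2 kcal/mol above the complex of the two partners, in electronic energy at ωB97M-V/def2-TZVP//B3LYP-D3(BJ)/def2-SVP in the gas phase.

N7 is the unsubstituted end of the azide and N8 the aryl end, and the carbons differ too, with C3 next to a methylene and C5 next to the oxygen.

Do N7-C3 and N8-C5 change together or one after the other? Along the path N7-C3 changes before N8-C5. N7-C3 reaches half of its change at 41% of the stretch of the path in which the bonds change, and N8-C5 reaches half of its change at 63% of that stretch. Along the path the bonds change in one stage.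

The bond to look at next is N8-C5, along with N7-C3. The point at 97% of the stretch of the path in which the bonds change has an electronic energy at B3LYP-D3(BJ)/def2-SVP in the gas phase of 13.6 kcal/mol below the complex of the two partners, with 1.64 Å for N8-C5 (bond order 0.83), 1.48 Å for N7-C3 (0.98). At 97% of that stretch the path is not yet at its end: the energy there lies 14.7 kcal/mol above the minimum at the product end of the path. For the whole step the calculation gives a -28.3 kcal/mol reaction energy between the minima at the two ends of the path, in electronic energy at B3LYP-D3(BJ)/def2-SVP in the gas phase.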